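`C/[N+:5]([CH2-:4])=[CH:2]/[C:3](C)=[O:1].Cl[C:7]#[CH:10]`

The bonds that have to be made are C2-C7 and C4-C10, in the reaction `C/[N+:5]([CH2-:4])=[CH:2]/[C:3](C)=[O:1].Cl[C:7]#[CH:10]>>C[N:5]1[CH2:4][CH:10]=[C:7](Cl)[C@@H:2]1[C:3](C)=[O:1]`. The drawing breaks no bond outright: C7-C10, a triple bond on the left, stands as a double bond on the right, and C2-N5 goes from a double bond to a single bond. One partner, `[CH2-:4]/[N+:5](C)=[CH:2]\[C:3](C)=[O:1]`, has N5 at its centre. N5 carries a methyl group and a formal positive charge; it is joined to the methylene end C4, which carries the formal negative charge, and by a double bond to C2. C2 holds one hydrogen and the acetyl group, whose carbonyl carbon is C3 and whose oxygen is O1. The other partner, `[CH:10]#[C:7]Cl`, has chlorine on C7 and hydrogen on C10. The labels fix the pairing: C2 meets C7, the carbon with the chlorine, and C4 meets C10, the carbon with the hydrogen. The product `C[C:3](=[O:1])[C@H:2]1[C:7](Cl)=[CH:10][CH2:4][N:5]1C` holds a five-membered ring. Its ring atoms run N5, C4, C10, C7, C2, with the methyl group still on N5, the acetyl group still on C2 and the chlorine still on C7.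

The step drawn here, read from left to right, is a 1,3-dipolar cycloaddition of an azomethine ylide to an alkyne.

The drawing shows where the atoms end up. It says nothing about the energy of the way there, or about how far the new bonds have come at the transition state. Those are matters for the calculation. By bond order is meant the Wiberg bond order in the IAO basis. Here the level is B3LYP-D3(BJ)/def2-SVP in the gas phase, energies are told in electronic energy and a barrier is measured from the complex of the two partners, save where something else is named.

Where on the path does the transition state lie? The transition state is reached at 28% of the stretch of the path in which the bonds change. The atom pairs to look at there are C2 with C7 and C4 with C10: the point at 28% of the stretch of the path in which the bonds change has an electronic energy at B3LYP-D3(BJ)/def2-SVP in the gas phase of 9.1 kcal/mol above the complex of the two partners, with 2.51 Å for C2-C7 (bond order 0.18), 2.42 Å for C4-C10 (0.23).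

How high is the barrier? The calculation gives a 9.1 kcal/mol barrier at B3LYP-D3(BJ)/def2-SVP in the gas phase, in electronic energy, above the complex of the two partners. Right beside it stands an 11.3 kcal/mol barrier at ωB97M-V/def2-TZVP//B3LYP-D3(BJ)/def2-SVP in the gas phase, in electronic energy, above the complex of the two partners.

How far have the two forming bonds moved in bond order at the transition state? The two forming bonds have made 21% of their change in bond order at the transition state, on average: by that measure (under 40% early, over 60% late) it is early; where it lies on the way, in per cent of the stretch, is another measure. In this transition state the carbonyl group C3-O1 lies s-cis to the reacting C2-N5 double bond.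

The path runs in one stage. Once more the eye goes to C2-C7 and C4-C10: the point at 96% of the stretch of the path in which the bonds change has an electronic energy at B3LYP-D3(BJ)/def2-SVP in the gas phase of 53.7 kcal/mol below the complex of the two partners, with 1.66 Å for C2-C7 (bond order 0.89), 1.60 Å for C4-C10 (0.96).

At 96% of that stretch the path is not yet at its end: the energy there lies 10.2 kcal/mol above the minimum at the product end of the path. The step as a whole has a -63.9 kcal/mol reaction energy at B3LYP-D3(BJ)/def2-SVP in the gas phase, in electronic energy, between the minima at the two ends of the path.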